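`CC(=O)c1cn[nH:5][c:1](=[O:6])c1.[OH2:2]`

Notes to self, one saddle point, several barriers. The ring has six atoms, two of them adjacent nitrogens, and an acetyl group sits on a ring carbon that takes no part in the change. N5 carries H5. Its ring neighbour C1 carries O6 as a carbonyl oxygen. The second reactant is one water molecule, with O2 and H2 among its atoms.

The reaction as drawn: `CC(=O)c1cn[nH:5][c:1](=[O:6])c1.[OH2:2]>>CC(=O)c1cn[n:5][c:1]([OH:6])c1.[OH2:2]`.

The step drawn here, read from left to right, is a tautomerisation by a 1,3-proton shift over one relay molecule.

Reading the bonds off the drawing, H5-N5 and O2-H2 break, while H5-O2 and O6-H2 form. So the water takes one hydrogen from the ring nitrogen and hands its own H2 to the oxygen. C1-O6 drops to a single bond. On the product side, N5 has no hydrogen and O6 has one.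

How high is the saddle point of this step? Above which starting point is that height counted? What becomes of the number when one set of structures goes to other levels?

Read every energy as electronic energy at ωB97M-V/def2-TZVP on geometries from B3LYP-D3(BJ)/ma-def2-SVP (with p functions on hydrogen) in a conductor-like polarizable continuum model of water unless the sentence names something else, and every barrier as measured from the separated molecules; the geometries were optimised in that medium too.

With the two molecules apart as the zero, the step has a barrier in electronic energy above the separated molecules at ωB97M-V/def2-TZVP//B3LYP-D3(BJ)/ma-def2-SVP (with p functions on hydrogen) in a conductor-like polarizable continuum model of water that comes to 14.4 kcal/mol.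

Now the second starting point: the ring molecule and the water already joined as a pair at the reactant end of the path. From there, the same saddle point has a barrier in electronic energy above the complex of the two partners at ωB97M-V/def2-TZVP//B3LYP-D3(BJ)/ma-def2-SVP (with p functions on hydrogen) in a conductor-like polarizable continuum model of water that comes to 18.8 kcal/mol.

How far apart do the two zeros lie on the level of the geometries?

Counted from the complex of the two partners the barrier in electronic energy at B3LYP-D3(BJ)/ma-def2-SVP (with p functions on hydrogen) in a conductor-like polarizable continuum model of water is 4.6 kcal/mol higher than counted from the separated molecules. One caution: in a basis of this size each partner borrows the other's basis functions once the two are close, which lowers the complex and the transition state by a few kcal/mol against the separated molecules (basis-set superposition).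

That settles what I need to note on the zero. Next question: what do the same structures give when only the level of the energy changes?

One set of structures, the saddle point and the minima on both sides as optimised at B3LYP-D3(BJ)/ma-def2-SVP (with p functions on hydrogen), gives a barrier in electronic energy above the separated molecules in a conductor-like polarizable continuum model of water of 13.2 kcal/mol at B3LYP-D3(BJ)/ma-def2-SVP (with p functions on hydrogen), 12.8 kcal/mol at M06-2X/def2-TZVP, 16.3 kcal/mol at ωB97X-D/def2-TZVP and 14.4 kcal/mol at ωB97M-V/def2-TZVP.

Last, where does the step lead?

The path closes with a reaction energy of 5.8 kcal/mol in electronic energy between the minima at the two ends of the path at ωB97M-V/def2-TZVP//B3LYP-D3(BJ)/ma-def2-SVP (with p functions on hydrogen) in a conductor-like polarizable continuum model of water.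

It also carries a reaction energy of 7.7 kcal/mol in electronic energy between the minima at the two ends of the path at B3LYP-D3(BJ)/ma-def2-SVP (with p functions on hydrogen) in a conductor-like polarizable continuum model of water.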